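`[CH2:4]=[S+:9][O-:3].CC(=O)c1ccc([C:2]#[CH:8])cc1>>CC(=O)c1ccc([C:2]2=[CH:8][CH2:4][S:9][O:3]2)cc1`

`[CH2:4]=[S+:9][O-:3].FC(F)(F)[C:2]#[CH:8]>>FC(F)(F)[C:2]1=[CH:8][CH2:4][S:9][O:3]1`

The two reactions shown share their class: either one, taken from left to right as drawn, is a 1,3-dipolar cycloaddition of a sulfine (a thiocarbonyl oxide) to an alkyne.

A single group separates the two reactions: C2 of the alkyne bears a 4-acetylphenyl group in the 4-acetylphenyl member and a trifluoromethyl group in the trifluoromethyl member. On the left-hand side of each reaction stand two molecules. One is the sulfine, whose methylene carbon C4 is double-bonded to the positively charged S9, which in turn carries the negatively charged O3. The other is the terminal alkyne, with its triple bond between C2 and C8. On the right-hand side stands one molecule, a five-membered ring running through C2, C8, C4, S9 and O3, and the formal charges on S9 and O3 are gone. Two new bonds close this ring: C4-C8 forms between the methylene carbon and the hydrogen-bearing alkyne carbon, and O3-C2 forms between the oxygen and the substituted alkyne carbon. C4-S9 drops to a single bond. C8-C2, a triple bond on the left-hand side, is a double bond on the right-hand side. No bond between two of these atoms is gone outright. The changed group sits directly on C2, an atom whose bonds change: on the left-hand side C2 is an alkyne carbon, and on the right-hand side it is the ring carbon bonded to O3.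

The structures of reactants and products were optimised once, at B3LYP-D3(BJ)/def2-SVP, and both levels use them; right-hand side less left-hand side, taken between the separate, relaxed molecules of the two sides: that is either member's reaction energy; the four reaction energies are electronic energies, computed for the gas phase; lower means more negative or less positive, and a lower member is named only where the two differ by more than 1.0 kcal/mol. The 4-acetylphenyl member's reaction energy at B3LYP-D3(BJ)/def2-SVP amounts to -66.6 kcal/mol, the trifluoromethyl member's to -69.7 kcal/mol: a difference of 3.1 kcal/mol, and the trifluoromethyl member lies lower. The reaction energies at ωB97M-V/def2-TZVP are -53.2 kcal/mol (the 4-acetylphenyl member) and -56.5 kcal/mol (the trifluoromethyl member), so that the trifluoromethyl member lies 3.3 kcal/mol lower. The difference, the trifluoromethyl member's reaction energy less the 4-acetylphenyl member's, is what a formal exchange would cost or give: the trifluoromethyl member's reaction forwards together with the 4-acetylphenyl member's backwards. Between B3LYP-D3(BJ)/def2-SVP and ωB97M-V/def2-TZVP the shifts in reaction energy are +13.4 kcal/mol for the 4-acetylphenyl member, +13.2 kcal/mol for the trifluoromethyl member; the difference was -3.1 kcal/mol and becomes -3.3 kcal/mol: a change of 0.2 kcal/mol. In this class, where 566 pairs of 461 reactions are counted, a pair's difference changes by a median of 0.6 kcal/mol, against 11.6 kcal/mol for a reaction energy alone, both as sizes; in eight pairs out of ten the change is 1.8 kcal/mol or less; 435 pairs can be ranked at B3LYP-D3(BJ)/def2-SVP, and at ωB97M-V/def2-TZVP the ranking is unchanged in 374, reversed in none and lost, as too close, in 61; that count includes this pair. For one more pair from the class, estimate the difference at ωB97M-V/def2-TZVP by the one at B3LYP-D3(BJ)/def2-SVP; eight times out of ten the two lie within 1.8 kcal/mol; the lower member stays the lower in 374 of 435 pairs that can be ranked; for a single reaction energy the median shift is 11.6 kcal/mol, two times the difference's 0.6 kcal/mol or more; agreement between the two settings is counted; the accuracy of either level is a separate matter. Held against that rule, this pair's difference changes by 0.2 kcal/mol, within the rule's 1.8 kcal/mol; the ranking is the same both times: the trifluoromethyl member lies lower at B3LYP-D3(BJ)/def2-SVP and at ωB97M-V/def2-TZVP.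

How often such an estimate holds was counted on some computed cases of the class; for further cases it may hold less often.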